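Start with what hangs on the reacting atoms. The dipole is `CC(=O)/[CH:5]=[N+:8](/C)[CH2-:4]`. Its C5 carries an acetyl group and one hydrogen, N8 carries a methyl group and the formal positive charge, and C4 is a methylene end with the formal negative charge. The partner is `O=C1OC(=O)[CH:6]=[CH:9]1`. C6 and C9 are the two carbons of its double bond, and each has one hydrogen and is bonded to a carbonyl carbon. The anhydride ring has five atoms, with one oxygen between the two carbonyl carbons.

Drawn out, the reaction is `CC(=O)/[CH:5]=[N+:8](/C)[CH2-:4].O=C1OC(=O)[CH:6]=[CH:9]1>>CC(=O)[C@@H:5]1[N:8](C)[CH2:4][C@H:6]2C(=O)OC(=O)[C@@H:9]12`. Two bonds form, C5-C9 and C4-C6, and C9-C6 and C5-N8 drop to single bonds. In the product C5 still has its acetyl group and is bonded to N8 and C9. C4 is now a ring methylene between N8 and C6, and N8 has its methyl group and no formal charge. The two carbonyl groups of the anhydride stay where they were, on C6 and C9.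

Both paths make these same bonds, and they go by different names. Path 1 runs through an endo transition state and path 2 through an exo one, and both have the acetyl group s-cis. Path 1 ends at `CC(=O)[C@H:5]1[C@@H:9]2C(=O)OC(=O)[C@@H:6]2[CH2:4][N:8]1C` and path 2 at `CC(=O)[C@@H:5]1[C@@H:9]2C(=O)OC(=O)[C@@H:6]2[CH2:4][N:8]1C`. The two products have the same ring system and differ in their arrangement at C5, the carbon with the acetyl group.

What can be guessed from the drawings alone? The forecaster reasoned that the attraction between the anhydride carbonyl groups and the dipole would be small. The forecaster mistakenly thought that the endo approach would bring the acetyl oxygen close to the anhydride oxygens, and that the repulsion there would offset the gain; as drawn, it is the exo approach that puts the acetyl group on the same side as the anhydride ring. The forecaster expected that the two barriers would come out about the same.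

The setting, unless another is named: electronic energy, ωB97M-V/def2-TZVP//B3LYP-D3(BJ)/def2-SVP, the gas phase, with a barrier measured from the separated molecules. On the two barriers, the blind forecast that the two barriers would come out about the same does not hold: the barrier in electronic energy above the separated molecules at ωB97M-V/def2-TZVP//B3LYP-D3(BJ)/def2-SVP in the gas phase on path 1, -8.2 kcal/mol, is lower than that on path 2, -4.5 kcal/mol. The blind forecast of 0.6 kcal/mol for the gap between the two barriers in electronic energy above the separated molecules at ωB97M-V/def2-TZVP//B3LYP-D3(BJ)/def2-SVP in the gas phase came out 3.1 kcal/mol too small.

Now the two paths side by side, from the common zero. Here the barrier in electronic energy above the separated molecules at ωB97M-V/def2-TZVP//B3LYP-D3(BJ)/def2-SVP in the gas phase of path 1 lies 3.7 kcal/mol below that of path 2. Path 1 is favoured over path 2, of the paths computed.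

The next place to look is the far end of each path, at the two products that differ at C5. For these, the reaction energy in electronic energy between the separate, relaxed molecules of the two sides at ωB97M-V/def2-TZVP//B3LYP-D3(BJ)/def2-SVP in the gas phase on path 2, -58.8 kcal/mol, and that on path 1, -59.1 kcal/mol, are about the same.

That brings us back to the transition states themselves, and to the new bonds in them. For what follows, charges are IAO charges and bond orders are Wiberg bond orders in the IAO basis, at B3LYP-D3(BJ)/def2-SVP. How far along is each path at its transition state? The transition state is early in both paths.

Four carbons take part in the new bonds: C4, C5, C6 and C9. Set against each other, the two paths are about the same in the share of its change in bond order that C5-C9 has made, the charge on C5, the charge on C4, the charge on C9 and the charge on C6, all at the transition state. The next bond to ask about is C4-C6, the one between the methylene end and the alkene. Here the share of its change in bond order that C4-C6 has made at the transition state of path 1, 31%, is larger than that at the transition state of path 2, 25%.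

One more look at the same two transition states, with the energies from the method that gave their geometries: the barrier in electronic energy above the separated molecules at B3LYP-D3(BJ)/def2-SVP in the gas phase on path 2, -10.2 kcal/mol, is higher than that on path 1, -13.7 kcal/mol.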